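`CC[C:3]#[N+:7][O-:9].O=C/[CH:5]=[CH:8]/C(F)(F)F`

Five atoms carry the whole change at the saddle point: C3, N7 and O9 of `CC[C:3]#[N+:7][O-:9]`, and C5 and C8 of `O=C/[CH:5]=[CH:8]/C(F)(F)F`, arranged as a ring of five reacting atoms, with the aldehyde carbonyl group s-cis to the reacting C5-C8 double bond. In the oxide, C3 bears the ethyl group and is drawn with a triple bond to N7, which holds a formal positive charge next to the negative O9. In the alkene, C5 bears the aldehyde group and C8 the trifluoromethyl group. Two bonds form: C3-C8 closes between the two carbon ends, and O9-C5 closes between the oxygen and the carbon next to the aldehyde. Within the same step C3-N7 drops to a double bond and C8-C5 drops to a single bond. The product `CC[C:3]1=[N:7][O:9][C@H:5](C=O)[C@H:8]1C(F)(F)F` has the aldehyde group on the carbon beside the ring oxygen and the trifluoromethyl group on the neighbouring carbon.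

How high does the saddle point lie above the two molecules, and how far does that number depend on the level at which it is evaluated? The stationary points were optimised once only, and every further level is a single point on those structures. As to conventions, what follows is electronic energy at B3LYP-D3(BJ)/def2-SVP in the gas phase wherever nothing else is named, with each barrier counted from the separated molecules. At the geometry's own level the result is a barrier in electronic energy above the separated molecules at B3LYP-D3(BJ)/def2-SVP in the gas phase that comes to 2.1 kcal/mol. The ring closure then ends at a reaction energy in electronic energy between the separate, relaxed molecules of the two sides at B3LYP-D3(BJ)/def2-SVP in the gas phase that comes to -42.8 kcal/mol.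

What does a second basis set give under the same functional name? The single points yield a barrier in electronic energy above the separated molecules at B3LYP-D3(BJ)/6-31G(d)//B3LYP-D3(BJ)/def2-SVP in the gas phase that comes to 1.3 kcal/mol, and in electronic energy in the gas phase, the change from B3LYP-D3(BJ)/def2-SVP to B3LYP-D3(BJ)/6-31G(d)//B3LYP-D3(BJ)/def2-SVP moves the barrier, counted from the separated molecules, by 0.9 kcal/mol, which counts as about the same. The accompanying value for the whole step is a reaction energy in electronic energy between the separate, relaxed molecules of the two sides at B3LYP-D3(BJ)/6-31G(d)//B3LYP-D3(BJ)/def2-SVP in the gas phase that comes to -45.7 kcal/mol.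

The remaining level differs in both parts of its name. Here the single points lead to a barrier in electronic energy above the separated molecules at ωB97X-D/6-311+G(d,p)//B3LYP-D3(BJ)/def2-SVP in the gas phase that comes to 8.7 kcal/mol, beside a reaction energy in electronic energy between the separate, relaxed molecules of the two sides at ωB97X-D/6-311+G(d,p)//B3LYP-D3(BJ)/def2-SVP in the gas phase that comes to -45.4 kcal/mol. Set against the geometry's own level, in electronic energy in the gas phase, the change from B3LYP-D3(BJ)/def2-SVP to ωB97X-D/6-311+G(d,p)//B3LYP-D3(BJ)/def2-SVP raises the barrier, counted from the separated molecules, by 6.6 kcal/mol.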